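We start at the reactant end of the path, with the molecule alone on the board: `CCC[CH2:7][C:1](=[O:6])[N-:3][N+:4](C)(C)C`. Let us read it from the left. A chain of four carbons ends in the methylene carbon C7, and C7 is joined to the acyl carbon C1. C1 carries a double bond to O6 and a single bond to N3. N3 bears the formal negative charge. N3 is joined to N4, and N4 bears the formal positive charge and three methyl groups. So the two charges stand on neighbouring atoms. Now we write the arrow and what lies on the right of it: `CCC[CH2:7][C:1](=[O:6])[N-:3][N+:4](C)(C)C>>CCC[CH2:7][N:3]=[C:1]=[O:6].C[N:4](C)C`. As drawn, from left to right, this step is a Curtius-type rearrangement of an N-acyl aminimide, the carbon group passing from the acyl carbon to nitrogen as the tertiary amine leaves.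

Let us count what the drawing asks for. On the right, C7 is bonded to N3, so C7-N3 forms. C7 has left C1, so C7-C1 breaks. N3 and N4 now stand in separate molecules, so N3-N4 breaks as well. That makes two bonds that break and one that forms. C1-N3 rises to a double bond, and C1 ends up with double bonds to N3 and O6. Neither formal charge remains on the right. The chain travels with C7, and the three methyl groups travel with N4.

We fix our terms for the walk along the path: energies are given in electronic energy at B3LYP-D3(BJ)/def2-SVP in the gas phase and a barrier is counted from the minimum at the reactant end of the path, unless something else is named. Bond orders are Wiberg bond orders in the IAO basis and charges are IAO charges.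

We keep our eyes on N3 and N4, and on C7, which the drawing moves from C1 to N3. 26% of the way along the stretch of the path in which the bonds change, the electronic energy at B3LYP-D3(BJ)/def2-SVP in the gas phase lies 24.2 kcal/mol above the minimum at the reactant end of the path; C7-N3 measures 2.19 Å (bond order 0.11), C7-C1 measures 1.61 Å (0.80), N3-N4 measures 1.98 Å (0.57).

Where does the transition state lie? The transition state comes at 47% of the stretch of the path in which the bonds change. How do we grade its position by the bond orders? Early or late is judged here by the bond orders: on average the three forming and breaking bonds have come 52% of their way at the transition state (early under 40%, late over 60%), which makes it central; the place on the way, in per cent of the stretch, is a second measure. How high does it stand? For the climb to it the calculation finds a 32.5 kcal/mol barrier in electronic energy above the minimum at the reactant end of the path at B3LYP-D3(BJ)/def2-SVP in the gas phase. Beside it the calculation also has a 36.5 kcal/mol barrier in electronic energy above the minimum at the reactant end of the path at ωB97M-V/def2-TZVP//B3LYP-D3(BJ)/def2-SVP in the gas phase.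

And do the bonds change together or one after the other? Along the path C7-N3 lags behind N3-N4, and along the path N3-N4 changes before C7-C1. The path runs in one stage.

Now we go on beyond the transition state. The bonds to look at are N3-N4, C7-C1 and C7-N3. 76% of the way along the stretch of the path in which the bonds change, the electronic energy at B3LYP-D3(BJ)/def2-SVP in the gas phase lies 13.4 kcal/mol above the minimum at the reactant end of the path; C7-N3 measures 1.73 Å (bond order 0.72), C7-C1 measures 2.00 Å (0.16), N3-N4 measures 2.56 Å (0.01). The path goes on beyond the point at 76% of that stretch: the energy there is still 40.9 kcal/mol above the minimum at the product end of the path. For the whole step the calculation gives a reaction energy that comes to -27.5 kcal/mol in electronic energy between the minima at the two ends of the path at B3LYP-D3(BJ)/def2-SVP in the gas phase.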